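Begin at the reactant end of the path, before any bond has started to change, and look at what you have in front of you. The whole step as drawn is `F[C:2]F.COC(=O)O[CH:4]=[C:8](C)C>>COC(=O)O[C@H:4]1[C:2](F)(F)[C:8]1(C)C`.

What are the two molecules on the left? One is difluorocarbene, `F[C:2]F`: a single carbon, C2, bonded to two fluorine atoms and to nothing else. The other is the alkene `COC(=O)O[CH:4]=[C:8](C)C`, whose double bond joins C4 and C8.

The step drawn here, read from left to right, is an addition of a singlet carbene to an alkene (cyclopropanation).

Now take the two alkene carbons one at a time. What does C4 carry? It carries one hydrogen and an oxygen atom, and that oxygen belongs to a methyl carbonate group: it is joined to a carbonyl carbon, which in turn bears a methoxy group. And C8? It carries two methyl groups and no hydrogen. The two ends of the double bond therefore bear different groups, with the oxygen on C4 and the two methyl groups on C8.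

What do you find at the other end of the path? The product, `COC(=O)O[C@H:4]1[C:2](F)(F)[C:8]1(C)C`, holds a three-membered ring. Its ring atoms are C2, C4 and C8.

Which bonds have to change to get there? C2-C4 forms, and C2-C8 forms. That makes two new bonds, both starting from the same carbon, one to each end of the alkene. C4-C8 drops to a single bond and remains in the ring. No bond breaks as drawn.

What happens to the groups? C2 keeps its two fluorine atoms, C4 keeps its hydrogen and its methyl carbonate group, and C8 keeps its two methyl groups. The carbonate group itself stands unchanged from left to right. C4 ends up with four different substituents, and the product is drawn with one set configuration at that carbon.

You now have both ends of the path in view. Where between them does the saddle point lie, and how far have C2-C4 and C2-C8 come there?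

Counted from the complex of the two partners, the energies are electronic, at B3LYP-D3(BJ)/def2-SVP in the gas phase; how far a bond has come is measured by the share made of its change in Wiberg bond order from end to end of the path. This step's barrier is 5.3 kcal/mol and its reaction energy -44.2 kcal/mol. The saddle point in numbers: C2-C4 1.94 Å (bond order 0.46) and C2-C8 2.52 Å (bond order 0.32). On the mean the two forming bonds have come 39% of their way at the saddle point; the 40 steps of its class computed alike show a median of 34%, eight of ten between 24% and 38%: this step lies at the upper edge of that span, within a point of its end. Cut in two at their median reaction energy, -47.4 kcal/mol, these steps part so: the more downhill half has its saddle points at a median of 36%, the other half at 32%: 4 points apart, the more downhill half the further along, but step by step the tie runs the other way (a correlation of +0.31 between reaction energy and progress): in this class the two halves do not part clearly; this step is of the less downhill half. Three classes, computed alike and ordered by their median reaction energies, each with that median and, behind it, the median of how far the bonds have come at its saddle points: this step's own class, 40 steps: -47.4 kcal/mol, 34%; 170 steps of the kind a loss of carbon dioxide from a beta-lactone ([2+2] cycloreversion to an alkene): -14.9 kcal/mol, 59%; 60 steps of the kind a loss of carbon dioxide from a 4-alkylidene beta-lactone to an allene: -3.3 kcal/mol, 61%. In this step's class the bonds have come within 10 points of the class's median in eight of ten or more of the steps: so much to allow for on a next step of the class.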